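`C/[N+:7]([CH2-:9])=[CH:3]/[C:2](C)=O.C[Se][CH:8]=[CH2:6]`

The question: what happens to the bonds in this step, and how high is its barrier?

C3 carries an acetyl group and is double-bonded to N7, a positively charged nitrogen. N7 also bears a methyl group and the formally negative methylene carbon C9. C8 carries a methylselenyl group and is double-bonded to the terminal methylene carbon C6. Here partner A is `[CH2-:9]/[N+:7](C)=[CH:3]\[C:2](C)=O`, which bears C2, C3, N7 and C9, and partner B is `[CH2:6]=[CH:8][Se]C`, which bears C6 and C8.

The step drawn here, read from left to right, is a 1,3-dipolar cycloaddition of an azomethine ylide to an alkene.

The product as drawn holds a five-membered ring. Two new bonds close that ring: C3-C8 and C9-C6. C8-C6 drops to a single bond, and so does C3-N7.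

The forecaster reasoned that the acetyl group would pull electron density from C3 and leave C9 as the more nucleophilic end, a ranking that is probably mistaken, as in such an ylide that end is usually the enolate-like C3. It judged C6 to be the more accessible carbon of partner B and mistook it for the more electrophilic one, though the π-donating methylselenyl group makes C6 the nucleophilic carbon. On the forecaster's premises, C9 should reach toward C6 early, and C3 should bond to the selenium-bearing C8 later. The forecaster expected C9-C6 to be the shorter contact at the transition state, and it reasoned that the reduced nucleophilicity it had assumed for C3 would keep C3-C8 longer. The forecaster reasoned that partner A would stay reactive despite conjugation with its acetyl group. It assumed that partner B would not be strongly activated, and it expected a modest barrier from the two.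

For the transition state, bond orders are Wiberg bond orders in the IAO basis and charges are IAO charges, at B3LYP-D3(BJ)/def2-SVP. How far has each forming bond come there? The optimised structure has lengths of 2.86 Å for C3-C8 and 2.08 Å for C9-C6 at the transition state. The forecast of 2.20 Å for C9-C6 was 0.12 Å too long, which counts as a hit. On the selenium side, the forecast of 2.50 Å for C3-C8 was 0.36 Å too short.

In bond order, C9-C6 stands at 44% of its change in bond order, and C3-C8 stands at 17% of its change in bond order. The drawn double bond of partner B appears as C8-C6 with a bond order of 1.52. As for the sequence, along the path C9-C6 changes before C3-C8. The blind forecast that C9-C6 would be further along than C3-C8 at the transition state holds: at the transition state, C9-C6 is further along than C3-C8. On average the two forming bonds stand at 30% of their change in bond order at the transition state, and the transition state is early. The path has a single stage.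

Which partner gives electrons at this point? Partner B has given up 0.03 e of charge at the transition state, and partner A has taken up 0.03 e of charge at the transition state.

Now the energies: barriers are counted from the complex of the two partners; unless something else is named they are given in electronic energy, in the gas phase, at ωB97M-V/def2-TZVP//B3LYP-D3(BJ)/def2-SVP. What does it cost to bend each partner into shape? The electronic distortion energy of partner B at B3LYP-D3(BJ)/def2-SVP in the gas phase, 7.5 kcal/mol, is smaller than that of partner A, 10.2 kcal/mol. Their contact brings an electronic interaction energy of -18.9 kcal/mol between the two distorted partners at the transition state at B3LYP-D3(BJ)/def2-SVP in the gas phase.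

The climb comes out as a barrier of 11.7 kcal/mol in electronic energy above the complex of the two partners at ωB97M-V/def2-TZVP//B3LYP-D3(BJ)/def2-SVP in the gas phase. The blind forecast of 13.0 kcal/mol for the barrier in electronic energy above the complex of the two partners at ωB97M-V/def2-TZVP//B3LYP-D3(BJ)/def2-SVP in the gas phase was 1.3 kcal/mol too high, which counts as a hit. Past the saddle point, the step ends with a -45.4 kcal/mol reaction energy in electronic energy between the minima at the two ends of the path at ωB97M-V/def2-TZVP//B3LYP-D3(BJ)/def2-SVP in the gas phase. This step's numbers are for its exo transition state.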